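`Clc1ccc([N:8]=[N+:2]=[N-:1])cc1.C[C:6](C)=[CH:3]OC(F)(F)F`

Take a pencil, class, and mark the two bonds you have to make: N8-C3 and N1-C6, in the reaction `Clc1ccc([N:8]=[N+:2]=[N-:1])cc1.C[C:6](C)=[CH:3]OC(F)(F)F>>C[C:6]1(C)[N:1]=[N:2][N:8](c2ccc(Cl)cc2)[C@@H:3]1OC(F)(F)F`. The step drawn here, read from left to right, is a 1,3-dipolar cycloaddition of an azide to an alkene.

Now read the two partners atom by atom. In the azide, N8 carries the chlorophenyl ring, and the chlorine stands para to N8 on that ring. N2 is the central nitrogen, with the formal plus charge, and N1 is the terminal nitrogen, with the formal minus charge. In the alkene, C3 carries one hydrogen and the oxygen of the trifluoromethoxy group, while C6 carries two methyl groups.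

The drawing pairs the ends for you: N8 bonds to C3, and N1 bonds to C6. No bond is lost altogether in the drawing. C3-C6 drops to a single bond, and N8-N2 drops to a single bond. You will find N1-N2 drawn double on both sides. The formal charges on N1 and N2 are gone from the drawn product, and that product holds a five-membered ring. C3 keeps its hydrogen and its trifluoromethoxy group, C6 keeps its two methyl groups, and N8 keeps the chlorophenyl ring.

That is all the drawing can tell you, so let us walk along the path. You need two conventions for the walk. The setting, unless another is named: electronic energy, B3LYP-D3(BJ)/def2-SVP, the gas phase, with a barrier measured from the complex of the two partners. By bond order is meant the Wiberg bond order in the IAO basis, by charge the IAO charge. The path has a single stage.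

Keep your eye on N8-C3 and N1-C6: at 1% of the stretch of the path in which the bonds change, the electronic energy at B3LYP-D3(BJ)/def2-SVP in the gas phase is 13.6 kcal/mol above the complex of the two partners, with N8-C3 at 2.52 Å (bond order 0.05), N1-C6 at 2.52 Å (0.05).

Where does the transition state lie? The transition state is reached at 39% of the stretch of the path in which the bonds change.

How high is it? The calculation gives a barrier that comes to 23.8 kcal/mol in electronic energy above the complex of the two partners at B3LYP-D3(BJ)/def2-SVP in the gas phase. Beside it stands a barrier that comes to 27.6 kcal/mol in electronic energy above the complex of the two partners at ωB97M-V/def2-TZVP//B3LYP-D3(BJ)/def2-SVP in the gas phase.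

How far have the two forming bonds come there? At the transition state the two forming bonds stand, on average, at 34% of their change in bond order; under 40% counts as early and over 60% as late, so it is early; the per cent of the stretch measures something else, the place on the way.

Now go on down the path and look once more at N8-C3 and N1-C6: at 96% of the stretch of the path in which the bonds change, the electronic energy at B3LYP-D3(BJ)/def2-SVP in the gas phase is 9.2 kcal/mol below the complex of the two partners, with N8-C3 at 1.59 Å (bond order 0.89), N1-C6 at 1.53 Å (0.93). From the point at 96% of that stretch the energy has 12.8 kcal/mol yet to fall to the minimum at the product end of the path. The step carries a -22.0 kcal/mol reaction energy in electronic energy between the minima at the two ends of the path at B3LYP-D3(BJ)/def2-SVP in the gas phase.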